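In `C[C:5](C)=[CH2:7].O=[N+]([O-])c1cccc([C:3](=[O:10])[O:8][OH:2])c1>>C[C:5]1(C)[CH2:7][O:2]1.O=[N+]([O-])c1cccc([C:3]([OH:10])=[O:8])c1`, the groups at the reacting atoms can be read off directly. The alkene `[CH2:7]=[C:5](C)C` has one carbon-carbon double bond, between C5 and C7. C5 bears two methyl groups and no hydrogen, and C7 is a methylene end bearing two hydrogens. The peracid `[O:10]=[C:3]([O:8][OH:2])c1cccc([N+](=O)[O-])c1` carries its peroxy acid group on a benzene ring: C3 is bonded to a ring carbon, to the carbonyl oxygen O10 and to O8; O8 is bonded to O2, and O2 bears H2. A nitro group stands on the ring in the meta position to the carbon bearing C3, with one ring carbon bearing a hydrogen between the two substituted carbons. Its nitrogen carries a formal positive charge and one of its oxygens a formal negative charge. None of the nitro atoms and none of the ring atoms has a bond that changes in this reaction.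

The step drawn here, read from left to right, is an epoxidation of an alkene by a peracid (the Prilezhaev reaction).

The labels show what passes between the partners. O2 leaves the peracid: the O2-O8 bond breaks, and C7-O2 and C5-O2 form. C7-C5 drops to a single bond. The product `C[C:5]1(C)[CH2:7][O:2]1` holds a three-membered ring of C5, C7 and O2. In this ring C5 is bonded to two methyl carbons, C7 and O2, and C7 is bonded to C5, O2 and two hydrogens. H2 changes its oxygen in the same step: the O2-H2 bond breaks and H2-O10 forms. O8-C3 rises to a double bond and C3-O10 drops to a single bond, so the carbonyl oxygen of the peracid becomes the hydroxyl oxygen of the acid, and O8 becomes its carbonyl oxygen. The second product `O=C(O)c1cccc([N+](=O)[O-])c1` is a nitrobenzoic acid, with the nitro group in the same meta position. Counted over the reaction as drawn, three bonds form, two break and three others change their order.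

Energies are electronic, at B3LYP-D3(BJ)/def2-SVP in the gas phase, counted from the complex of the two partners; how far a bond has come means the share made of its change in Wiberg bond order between the path's two ends. The barrier comes to 15.1 kcal/mol, the reaction energy to -58.9 kcal/mol. The saddle point has C7-O2 at 2.09 Å (bond order 0.31), C5-O2 at 2.18 Å (bond order 0.22), H2-O10 at 1.67 Å (bond order 0.14), O2-H2 at 1.00 Å (bond order 0.73) and O2-O8 at 1.80 Å (bond order 0.54). At the saddle point the several forming and breaking bonds have come 24% of their way on the mean; its class, 176 steps computed alike, has a median of 27%, with eight of ten from 23% to 31%: this step lies at the lower edge of that span, within a point of its end. Up to a reaction energy of -53.6 kcal/mol, their median, these steps make up the more downhill half, with saddle points at a median of 27%; the other half at 29%: in this class the bonds have come less far at the saddle points of the more downhill steps; this step is of the more downhill half. Beside two other classes computed alike, from the most downhill on, each with its median reaction energy and the median of how far the bonds have come at its saddle points: this step's own class, 176 steps: -53.6 kcal/mol, 27%; 245 steps of the kind a [2+2] cycloaddition of two ketenes to a 4-alkylidene beta-lactone (the diketene type): -30.7 kcal/mol, 33%; 48 steps of the kind a Nazarov cyclisation: -4.2 kcal/mol, 43%. A next step of this step's class has 4 points to allow for around the class's median: eight of ten or more of its steps keep within that; less far the more downhill that next step is.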